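How high is the barrier of the step below?

The reaction as drawn, with labels on the reacting atoms, is `c1(O[C@@H]2O[C@H](CO)[C@@H](O)[C@H](O)[C@H]2O)ccc([c:3]c1CO)OC[CH:6]=[CH2:9]>>O[C@@H]1[C@@H](O)[C@@H]([C@@H](CO)O[C@H]1Oc1c([c:3]2c(OC[C@@H:6]2[CH2:9])cc1)CO)O`.

In kind, the step is a closure of a five-membered ring by an aryl radical at an allyl group.

Which groups surround the reacting atoms? C3 is the radical carbon, a member of the benzene ring. One of its ring neighbours bears the hydroxymethyl group, and the other bears the ether oxygen of the allyl group. That oxygen is joined through a methylene carbon to C6, and C6 is doubly bonded to the terminal carbon C9. A sugar ring, attached through oxygen, stands on the next ring carbon beyond the hydroxymethyl group.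

Which bonds change? C6-C3 forms, and C9-C6 drops to a single bond. The new ring holds five atoms, one of them the ether oxygen. In the product, C9 is a methylene end that carries the radical.

How far apart are the two carbons of the new bond at the saddle point, and what has become of the double bond there? The optimised structure has C6-C3 at 2.32 Å at the saddle point, next to a C9-C6 distance of 1.34 Å at the saddle point.

How do these lengths stand against the structures on either side? The computation returns C9-C6 measuring 1.32 Å at the path's reactant end and a C9-C6 distance of 1.48 Å at the end of the path. The new bond itself comes to a C6-C3 distance of 1.52 Å at the product end.

What, then, does the closure cost? For the energies, numbers mean gas-phase free energy (298 K and 1 atm, low modes after Grimme), counted from the starting minimum. Both geometries and energies were computed with a neural network potential named OrbMol v2. The step carries a barrier that comes to 2.4 kcal/mol. The barrier is that of one starting conformer.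

And where does the step finish? The closure has a -32.8 kcal/mol reaction energy between the path's two minima. The potential was trained to match ωB97M-V with def2-TZVPD.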